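Two molecules, `[CH2:9]=[N+:1](C)[N-:5]C(=O)C(F)(F)F` and `C/[CH:3]=[CH:6]\C=O`, can join along four paths, and the paths differ in orientation and in shape. In the first molecule N1 carries a methyl group and the formal positive charge. It stands between the methylene end C9 and N5, which carries the trifluoroacetyl group and the formal negative charge. In the second molecule C3 bears the methyl group and C6 the formyl group.

One orientation is drawn as `C[N+:1](=[CH2:9])[N-:5]C(=O)C(F)(F)F.C/[CH:3]=[CH:6]\C=O>>C[N:1]1[CH2:9][C@@H:3](C)[C@@H:6](C=O)[N:5]1C(=O)C(F)(F)F`: C9-C3 and N5-C6 form, and the formyl-bearing carbon ends up bonded to nitrogen. The other is drawn as `C[N+:1](=[CH2:9])[N-:5]C(=O)C(F)(F)F.C/[CH:3]=[CH:6]\C=O>>C[N:1]1[CH2:9][C@@H:6](C=O)[C@@H:3](C)[N:5]1C(=O)C(F)(F)F`: C9-C6 and N5-C3 form, and the formyl-bearing carbon ends up bonded to carbon. On every path C9-N1 drops to a single bond, and C3-C6 drops to a single bond. Each product is a five-membered ring with two neighbouring nitrogen atoms.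

Each orientation occurs in two shapes, named with the formyl group as reference. In the endo shape this group points to the side of the dipole's middle atom, and in the exo shape it points away from it. The four paths therefore go by the names exo formyl-bearing carbon at nitrogen, exo formyl-bearing carbon at carbon, endo formyl-bearing carbon at carbon and endo formyl-bearing carbon at nitrogen. The two nitrogen paths share the drawn product `C[C@@H]1CN(C)N(C(=O)C(F)(F)F)[C@@H]1C=O`. The exo and endo carbon paths lead to `C[C@@H]1[C@H](C=O)CN(C)N1C(=O)C(F)(F)F` and `C[C@H]1[C@@H](C=O)CN(C)N1C(=O)C(F)(F)F`. These are mirror images, and each path gives both.

Three questions are open. How far has each new bond come at each transition state? How high is each barrier? And what separates the four transition states?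

For the bond changes and the atoms, by bond order is meant the Wiberg bond order in the IAO basis, by charge the IAO charge, at B3LYP-D3(BJ)/def2-SVP. C9-C3 has covered 45% of the way to its product bond order at the transition state of the exo formyl-bearing carbon at nitrogen path, and N5-C6 has covered 21% of the way to its product bond order. The other orientation brings C9-C6 and N5-C3 into play. C9-C6 has covered 33% of the way to its product bond order at the transition state of the exo formyl-bearing carbon at carbon path, and N5-C3 has covered 33% of the way to its product bond order. The endo shape of that orientation involves the same pair of bonds: C9-C6 has covered 35% of the way to its product bond order at the transition state of the endo formyl-bearing carbon at carbon path, and N5-C3 has covered 38% of the way to its product bond order. The account then returns to the pair C9-C3 and N5-C6, now in the endo shape: C9-C3 has covered 52% of the way to its product bond order at the transition state of the endo formyl-bearing carbon at nitrogen path, and N5-C6 has covered 18% of the way to its product bond order.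

The energies come next. What follows is electronic energy at ωB97M-V/def2-TZVP on geometries from B3LYP-D3(BJ)/def2-SVP in the gas phase, with each barrier counted from the separated molecules, wherever nothing else is named. Across the four paths, in rising order of the barrier in electronic energy above the separated molecules at ωB97M-V/def2-TZVP//B3LYP-D3(BJ)/def2-SVP in the gas phase: the exo formyl-bearing carbon at carbon path, 6.7 kcal/mol, and the endo formyl-bearing carbon at carbon path, 6.9 kcal/mol, about the same; the endo formyl-bearing carbon at nitrogen path, 8.6 kcal/mol; the exo formyl-bearing carbon at nitrogen path, 11.2 kcal/mol. For the two carbon paths, the barrier in electronic energy above the separated molecules at ωB97M-V/def2-TZVP//B3LYP-D3(BJ)/def2-SVP in the gas phase of the endo formyl-bearing carbon at carbon path and that of the exo formyl-bearing carbon at carbon path lie 0.2 kcal/mol apart, which counts as about the same. The exo formyl-bearing carbon at carbon path and the endo formyl-bearing carbon at carbon path lie too close to name a winner. The nitrogen paths each have their own gap to the exo path of the other orientation. The barrier in electronic energy above the separated molecules at ωB97M-V/def2-TZVP//B3LYP-D3(BJ)/def2-SVP in the gas phase of the exo formyl-bearing carbon at nitrogen path lies 4.5 kcal/mol above that of the exo formyl-bearing carbon at carbon path. The barrier in electronic energy above the separated molecules at ωB97M-V/def2-TZVP//B3LYP-D3(BJ)/def2-SVP in the gas phase of the endo formyl-bearing carbon at nitrogen path lies 1.9 kcal/mol above that of the exo formyl-bearing carbon at carbon path. The series as a whole spans a range of 4.5 kcal/mol between the lowest and the highest value of the barrier in electronic energy above the separated molecules at ωB97M-V/def2-TZVP//B3LYP-D3(BJ)/def2-SVP in the gas phase in the series. Beyond the transition states lie the products: in rising order of the reaction energy in electronic energy between the separate, relaxed molecules of the two sides at ωB97M-V/def2-TZVP//B3LYP-D3(BJ)/def2-SVP in the gas phase: the endo formyl-bearing carbon at nitrogen path, -42.9 kcal/mol, and the exo formyl-bearing carbon at nitrogen path, -42.9 kcal/mol, and the endo formyl-bearing carbon at carbon path, -42.2 kcal/mol, and the exo formyl-bearing carbon at carbon path, -42.2 kcal/mol, about the same.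

What, then, separates the transition states? One question concerns the balance between the two new bonds. At the transition state of the exo formyl-bearing carbon at nitrogen path, C9-C3 is further along than N5-C6, and at the transition state of the endo formyl-bearing carbon at nitrogen path, C9-C3 is further along than N5-C6. In the other orientation, N5-C3 and C9-C6 are about equally far along at the transition state of the exo formyl-bearing carbon at carbon path, and at the transition state of the endo formyl-bearing carbon at carbon path, N5-C3 and C9-C6 are about equally far along.

Where do these structures stand along their paths? In the calculation, the transition state is early in all four paths.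

Charges offer a further comparison, beginning with the methylene end: in rising order of the charge on C9 at the transition state: the endo formyl-bearing carbon at nitrogen path, -0.16 e; the exo formyl-bearing carbon at nitrogen path, -0.13 e, and the endo formyl-bearing carbon at carbon path, -0.12 e, and the exo formyl-bearing carbon at carbon path, -0.12 e, about the same. The remaining reacting atoms can be read path by path. N5 with a charge of -0.30 e at the transition state of the exo formyl-bearing carbon at nitrogen path, beside C3 with a charge of -0.11 e and C6 with a charge of -0.15 e. The next set is N5 with a charge of -0.30 e at the transition state of the exo formyl-bearing carbon at carbon path, beside C6 with a charge of -0.25 e and C3 with a charge of 0.00 e. Then comes N5 with a charge of -0.29 e at the transition state of the endo formyl-bearing carbon at carbon path, beside C6 with a charge of -0.25 e and C3 with a charge of -0.03 e. The fourth set is N5 with a charge of -0.28 e at the transition state of the endo formyl-bearing carbon at nitrogen path, beside C3 with a charge of -0.10 e and C6 with a charge of -0.18 e.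

A second set of barriers comes from the method used for the geometries. The calculation shows a barrier on the exo formyl-bearing carbon at nitrogen path of 4.0 kcal/mol in electronic energy above the separated molecules at B3LYP-D3(BJ)/def2-SVP in the gas phase. Beside it stands a barrier on the exo formyl-bearing carbon at carbon path of 1.4 kcal/mol in electronic energy above the separated molecules at B3LYP-D3(BJ)/def2-SVP in the gas phase. Next comes a barrier on the endo formyl-bearing carbon at carbon path of 1.7 kcal/mol in electronic energy above the separated molecules at B3LYP-D3(BJ)/def2-SVP in the gas phase. The fourth entry is a barrier on the endo formyl-bearing carbon at nitrogen path of 1.8 kcal/mol in electronic energy above the separated molecules at B3LYP-D3(BJ)/def2-SVP in the gas phase.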